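Let us begin with what the forecaster could see, and what not. It saw the drawn reactant `[H]/N=[CH:2]\[CH:3](O)[C:4](C)=[O:7]`, the drawn product `[H]/N=[CH:2]\[O:7]/[C:4](C)=[CH:3]/O`, and the list of bonds that change. It saw no energy, no length and no bond order from any calculation. You can read the same things off the structures yourself. C2 is the imine carbon, and in the reactant it is bonded to C3, the carbon that bears the hydroxyl group. C3 in turn is bonded to C4, the ketone carbon with its methyl group and with O7. In the product C2 sits on O7. So C2-O7 forms and C2-C3 breaks. C4-C3 rises to a double bond, and C4-O7 drops to a single bond. The reacting atoms C2, C3, C4 and O7 form a ring of four atoms at the transition state.

What did the forecaster make of that ring? The forecaster reasoned that the migrating carbon would have to keep partial bonds to both ends of a tight ring. It reasoned that the breaking bond should overlap poorly with the lone pair on the receiving oxygen, so it expected a costly climb. The nitrogen on C2 and the hydroxyl group on C3 were expected to give only some relief through charge separation. The forecaster judged that the bonds traded would be close to balanced in energy, so the transition state should sit in the middle of the path. The breaking bond was expected to be stretched past a normal single bond, and the forming bond should still be longer than a finished carbon-oxygen bond.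

Now to the computed geometry. How long is the new contact at the saddle point? The optimised structure has a C2-O7 distance of 1.82 Å at the transition state, and the forecast of 1.90 Å for C2-O7 is 0.08 Å longer than the calculated value and counts as a hit. For the bond that C2 gives up, the same structure shows a C2-C3 distance of 2.11 Å. The forecast of 2.05 Å for C2-C3 is 0.06 Å shorter than the calculated value and counts as a hit.

How far have these two bonds come? A word on definitions: charges are IAO charges and bond orders are Wiberg bond orders in the IAO basis, at B3LYP-D3(BJ)/def2-SVP. By that count, C2-O7 has made 44% of its change in bond order at the transition state, and C2-C3 has made 61% of its change in bond order. Over the pair, the two forming and breaking bonds have made 53% of their change in bond order on average. On where the saddle point lies: the blind forecast that the transition state would be central holds: the transition state is central.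

That leaves the height of the climb. You need the convention before the number: barriers are counted from the minimum at the reactant end of the path; unless something else is named they are given in electronic energy, in the gas phase, at ωB97M-V/def2-TZVP//B3LYP-D3(BJ)/def2-SVP. The calculation finds a barrier of 65.8 kcal/mol in electronic energy above the minimum at the reactant end of the path at ωB97M-V/def2-TZVP//B3LYP-D3(BJ)/def2-SVP in the gas phase. As for the energy, the blind forecast of 45.0 kcal/mol for the barrier in electronic energy above the minimum at the reactant end of the path at ωB97M-V/def2-TZVP//B3LYP-D3(BJ)/def2-SVP in the gas phase lies 20.8 kcal/mol under the calculated value.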